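`Cl[C:9]#[N+:5][O-:2].CO[C:4]1=[CH:3]CCCC1>>CO[C@:4]12CCCC[C@H:3]1[C:9](Cl)=[N:5][O:2]2`

`Cl[C:9]#[N+:5][O-:2].CC(=O)O[C:4]1=[CH:3]CCCC1>>CC(=O)O[C@:4]12CCCC[C@H:3]1[C:9](Cl)=[N:5][O:2]2`

The pair shown is made of two reactions of a single class: from left to right as drawn, a 1,3-dipolar cycloaddition of a nitrile oxide to an alkene each time.

Same in both: the left-hand side holds the nitrile oxide, a chain of C9, N5 and O2 with chlorine on C9, a plus charge on N5 and a minus charge on O2. Beside it stands a six-membered carbon ring with its double bond between C3 and C4. The right-hand side of each reaction is a single molecule, in which a new five-membered ring of C3, C4, O2, N5 and C9 shares the C3-C4 edge with the six-membered ring. Two bonds form: C9-C3 and O2-C4. C3-C4 drops to a single bond. C9-N5 is triple on the left and double on the right, and the charges on N5 and O2 are gone. No atom leaves: chlorine stays on C9 on the right-hand side too. Now the one changed group: the methoxy member has a methoxy group on C4, and the acetoxy member has an acetoxy group there. On both sides of both reactions, this group stands directly on C4, an atom whose bonds change, attached through its own unlabelled oxygen. On the right-hand side, C4 carries this group and O2.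

Reactants and products keep the structures optimised at B3LYP-D3(BJ)/def2-SVP, at whichever level their energy is computed; lower means further towards the negative; at 1.0 kcal/mol or less apart, two reaction energies are too close to call; right-hand side less left-hand side, taken between the separate, relaxed molecules of the two sides: that is either member's reaction energy; gas phase and electronic energy are common to the four reaction energies.

At B3LYP-D3(BJ)/def2-SVP the reaction energy of the methoxy member is -56.3 kcal/mol and that of the acetoxy member -57.7 kcal/mol, so that the acetoxy member lies 1.4 kcal/mol lower.

At ωB97M-V/def2-TZVP the methoxy member shows a reaction energy of -64.8 kcal/mol, the acetoxy member one of -65.5 kcal/mol: too close to call, the difference being 0.7 kcal/mol.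

Subtracting the methoxy member's reaction energy from the acetoxy member's gives the energy of a formal exchange: the acetoxy member's reaction forwards, the methoxy member's backwards.

The step from B3LYP-D3(BJ)/def2-SVP to ωB97M-V/def2-TZVP changes the reaction energy of the methoxy member by -8.5 kcal/mol and that of the acetoxy member by -7.8 kcal/mol: the difference goes from -1.4 kcal/mol to -0.7 kcal/mol, a change of 0.7 kcal/mol.

From 961 reactions of this class 865 pairs were formed and counted: signs aside, the median is 7.1 kcal/mol for a reaction energy's shift and 0.5 kcal/mol for a difference's change, and 1.1 kcal/mol bounds the change in eight pairs out of ten; a lower member is named at B3LYP-D3(BJ)/def2-SVP in 624 pairs; at ωB97M-V/def2-TZVP that member stays lower in 542, gives way in none, and the call is too close in 82; this pair is part of that count.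

If a further pair from the class is to be judged, the difference at B3LYP-D3(BJ)/def2-SVP serves as the estimate at ωB97M-V/def2-TZVP, to within 1.1 kcal/mol eight times out of ten; the lower member stays the lower in 542 of 624 pairs that can be ranked; for a single reaction energy the median shift is 7.1 kcal/mol, two times the difference's 0.5 kcal/mol or more; the 1.1 kcal/mol reflects how the differences scatter, not how accurate either level is.

This pair: a change of 0.7 kcal/mol in the difference, within the 1.1 kcal/mol that covers eight pairs in ten; and a ranking is possible at B3LYP-D3(BJ)/def2-SVP (the acetoxy member lower) but not at ωB97M-V/def2-TZVP.

How often such an estimate holds was counted on some computed cases of the class; for further cases it may hold less often.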